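Let us begin with the drawing, `CO[C:4](=[CH2:7])/[CH:5]=[CH:9]/COC/[CH:6]=[CH:1]/C>>CO[C:4]1=[CH:5][C@H:9]2COC[C@H:6]2[C@H:1](C)[CH2:7]1`, and read off what sits on the reacting atoms. C4 carries a methoxy group and is double-bonded to the methylene carbon C7. C5 is the bare link between C4 and C9. C1 carries a methyl group. C9 and C6 are tied to each other through a chain of three atoms: a methylene, an oxygen and a second methylene. The product as drawn has a six-membered carbocycle fused to a five-membered ring that holds the ether oxygen.

Two bonds form, C7-C1 and C9-C6. C4-C5 rises to a double bond. C7-C4 drops to a single bond, C5-C9 drops to a single bond, and C1-C6 drops to a single bond. As drawn, from left to right, this step is an intramolecular Diels-Alder reaction.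

From these structures the forecaster reasoned that the methoxy group on C4 would enrich C7. It judged that an alkene with just a methyl group on C1 would answer that push with a weak pull. The tether should matter more, and it should keep C9 and C6 in proximity. The forecaster pictured C7 and C1 reaching each other across the outside of the forming bicycle. The forecaster concluded that C9-C6 would change before C7-C1, with both bonds forming in a single stage. The barrier should be pushed up by an alkene that lacks an electron-withdrawing group, and the tether and the methoxy group should pay back only part of that. The forecaster expected a central transition state.

Now we walk the path on the board. We need a convention for the energies: unless the sentence names something else, read every energy as electronic energy at B3LYP-D3(BJ)/def2-SVP in the gas phase and every barrier as measured from the minimum at the reactant end of the path. We need one for the bonds as well: by bond order is meant the Wiberg bond order in the IAO basis, by charge the IAO charge.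

We put our eye on the pairs C7-C1 and C9-C6: at 23% of the stretch of the path in which the bonds change, the electronic energy at B3LYP-D3(BJ)/def2-SVP in the gas phase is 18.3 kcal/mol above the minimum at the reactant end of the path, with C7-C1 at 2.48 Å (bond order 0.14), C9-C6 at 2.45 Å (0.12).

Where does the transition state lie? The transition state comes at 45% of the stretch of the path in which the bonds change. On its place along the way: the blind forecast that the transition state would be central does not hold: early or late is judged here by the bond orders: on average the two forming bonds have come 36% of their way at the transition state (early under 40%, late over 60%), which makes it early; the place on the way, in per cent of the stretch, is a second measure.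

How high is that saddle point? In the calculation, it stands at a barrier of 28.5 kcal/mol above the minimum at the reactant end of the path, in electronic energy at ωB97M-V/def2-TZVP//B3LYP-D3(BJ)/def2-SVP in the gas phase. The path itself shows a barrier of 23.2 kcal/mol above the minimum at the reactant end of the path, in electronic energy at B3LYP-D3(BJ)/def2-SVP in the gas phase. The blind forecast of 27.0 kcal/mol for the barrier in electronic energy above the minimum at the reactant end of the path at B3LYP-D3(BJ)/def2-SVP in the gas phase was 3.8 kcal/mol too high.

Do C7-C1 and C9-C6 change together or one after the other? C7-C1 has made half of its change by 52% of the stretch of the path in which the bonds change, and C9-C6 has made half of its change by 55% of that stretch. At the transition state, C7-C1 and C9-C6 are about equally far along. The blind forecast that C9-C6 would change before C7-C1 along the path stays open: the calculation does not settle it.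

How many stages does the path have? The forecast that the path would run in one stage holds: the path has a single stage.

We go back to C7-C1 and C9-C6 on the far side of the saddle point: at 97% of the stretch of the path in which the bonds change, the electronic energy at B3LYP-D3(BJ)/def2-SVP in the gas phase is 16.8 kcal/mol below the minimum at the reactant end of the path, with C7-C1 at 1.65 Å (bond order 0.94), C9-C6 at 1.71 Å (0.91).

The point at 97% of that stretch is not the path's end: its energy stands 17.3 kcal/mol above the minimum at the product end of the path. The calculation gives a reaction energy of -34.1 kcal/mol between the minima at the two ends of the path, in electronic energy at B3LYP-D3(BJ)/def2-SVP in the gas phase.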